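`O=[C:1](CO)[O+:9]=[CH-:3]`

Three atoms carry every change in this step, C1, O9 and C3, and at the transition state they form a ring of three atoms. The reactant is `O=[C:1](CO)[O+:9]=[CH-:3]`, the product `O=[C:1](CO)[CH:3]=[O:9]`. In the reactant the carbonyl carbon C1, which also bears a hydroxymethyl group, is bonded to O9, and O9 is bonded to the terminal carbon C3; O9 is drawn with a positive formal charge and C3 with a negative one. In the product C1 is bonded to C3, and O9 is the oxygen of an aldehyde group. So C1-O9 breaks and C1-C3 forms, while O9 and C3 stay bonded on both sides.

What has to be known? How long are the two changing bonds at the saddle point, what share of its change does each show there, and which side does the saddle point look like?

Bond orders (Wiberg, IAO basis) and IAO charges are ours, at B3LYP-D3(BJ)/def2-SVP on the geometries of the data set of Grambow, Pattanaik and Green, as is any energy named at that level. The saddle point and the energies at B97-D3/def2-mSVP are that set's own: electronic energies in the gas phase, each side as the set optimised it. The set checked that the motion of the imaginary mode fits the bonds that change, and it reports no path followed down from the saddle point. In the set the step runs the other way round, from the side told here as the product; the barrier at the set's level is counted from the set's own energies of the saddle point and of the side told here as the reactant.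

For the lengths a reference comes in on each side. The optimised structures have C1-O9 measuring 1.45 Å in the reactant and C1-C3 measuring 1.53 Å in the product. Against these, the saddle point shows 1.60 Å for C1-O9 and 1.91 Å for C1-C3 at the transition state. Lengths alone say nothing about how much bonding there is, and the bond orders speak to that: C1-O9 stands at 34% of its change in bond order, and C1-C3 stands at 39% of its change in bond order. The third edge of the ring has a C3-O9 bond order of 1.62. On the likeness to either side, the saddle point is early.

Does the formal negative charge on C3 appear in the computed charges? The calculation finds C3 with a charge of -0.14 e in the reactant and C3 with a charge of -0.03 e at the transition state.

Only now the energies. How high is the climb? The calculation gives a barrier above the reactant that comes to 8.0 kcal/mol. How do the two sides compare? Between them stands a -56.3 kcal/mol reaction energy. And the way back? It faces a 64.3 kcal/mol reverse barrier above the product.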